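Read off the drawing `C=C[C:1](C(=O)OC)=[N+:8]=[N-:9].N#CC[C:6]#[CH:5]>>C=C[C@@:1]1(C(=O)OC)[N:8]=[N:9][CH:5]=[C:6]1CC#N`, the reacting carbon C1 of the diazo compound carries a vinyl group and a methyl ester group, while in the alkyne C5 carries a hydrogen and C6 a methylene group that bears the cyano group. As drawn, from left to right, this step is a 1,3-dipolar cycloaddition of a diazo compound to an alkyne. Two molecules stand on the left. `C=C[C:1](=[N+:8]=[N-:9])C(=O)OC` is the diazo compound: C1 is drawn with a double bond to N8, which bears a formal positive charge, and N8 with a double bond to the terminal N9, which bears a formal negative charge. `[CH:5]#[C:6]CC#N` is the alkyne, with C5 at the end of its chain. One molecule stands on the right, `C=C[C@@:1]1(C(=O)OC)[N:8]=[N:9][CH:5]=[C:6]1CC#N`, a ring of five atoms in the order C1, N8, N9, C5, C6, with no formal charge on any atom. Two bonds are new on the product side: C1-C6 forms between the diazo carbon and the inner alkyne carbon, and N9-C5 forms between the terminal nitrogen and the terminal alkyne carbon. No bond is gone from the drawing: C1-N8 drops to a single bond, and C6-C5, triple in the alkyne, is drawn as a double bond in the ring. In the product C1 is a stereocentre, drawn with one defined configuration. Electronic energies in the gas phase are used throughout; one set of geometries, optimised at B3LYP-D3(BJ)/def2-SVP, serves both levels; by reaction energy is meant the difference between the separate, relaxed molecules of the two sides. For this step the calculation gives a reaction energy of -32.0 kcal/mol at B3LYP/def2-SVP and of -42.1 kcal/mol at B3LYP-D3(BJ)/def2-SVP: a shift of -10.1 kcal/mol. In this class, with 479 steps counted, shifts run from -9.5 kcal/mol to -5.5 kcal/mol in eight cases of ten, with a median of -7.3 kcal/mol; this step, one of those counted, lies under that span. Given a further step of the class, the reaction energy at B3LYP-D3(BJ)/def2-SVP is estimated as the one at B3LYP/def2-SVP less 7.3 kcal/mol; the margin is 2.2 kcal/mol, that span's farthest reach from its median; such a margin covers the move from one level to the other and says nothing of the error left at the second. This step by the rule: -32.0 kcal/mol less 7.3 kcal/mol comes to -39.3 kcal/mol, against -42.1 kcal/mol at B3LYP-D3(BJ)/def2-SVP, a gap of 2.8 kcal/mol, outside the margin.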